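In `F[C:3](=[CH2:5])[CH:1]=[O:9]` a fluorine sits on C3, which carries the methylene end C5 on one side and the aldehyde carbon C1 with its oxygen O9 on the other. In `C1C[CH:8]=[CH:6]1` the two alkene carbons C6 and C8 belong to a four-membered ring and are flanked by its two methylene groups.

Which bonds must change to reach `F[C:3]1=[CH:1][O:9][C@@H:8]2CC[C@@H:6]2[CH2:5]1`? C5-C6 forms and O9-C8 forms. C5-C3, C1-O9 and C6-C8 each drop to a single bond, while C3-C1 rises to a double bond. At the saddle point the reacting atoms form a ring of six atoms, in the exo shape.

How high would the climb be, judged from the structures alone? The forecaster reasoned that the ring alkene should rehybridise at C6 and C8 with greater ease than an open alkene. It reasoned that the fluorine should pull electron density out of the four-atom unit, and that its donation back should partly offset this help. For the reaction energy, the forecaster reasoned that two pi bonds would be traded for two sigma bonds, and that the four-membered ring should relax in part on losing its double bond.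

An energy now needs its convention: what follows is electronic energy at ωB97M-V/def2-TZVP on geometries from B3LYP-D3(BJ)/def2-SVP in the gas phase wherever nothing else is named, with each barrier counted from the separated molecules. For this saddle point the calculation finds a barrier in electronic energy above the separated molecules at ωB97M-V/def2-TZVP//B3LYP-D3(BJ)/def2-SVP in the gas phase that comes to 22.4 kcal/mol. On the height, the blind forecast of 23.0 kcal/mol for the barrier in electronic energy above the separated molecules at ωB97M-V/def2-TZVP//B3LYP-D3(BJ)/def2-SVP in the gas phase came out 0.6 kcal/mol too high, which counts as a hit. Across the whole step stands a reaction energy in electronic energy between the separate, relaxed molecules of the two sides at ωB97M-V/def2-TZVP//B3LYP-D3(BJ)/def2-SVP in the gas phase that comes to -35.3 kcal/mol. The blind forecast of -30.0 kcal/mol for the reaction energy in electronic energy between the separate, relaxed molecules of the two sides at ωB97M-V/def2-TZVP//B3LYP-D3(BJ)/def2-SVP in the gas phase came out 5.3 kcal/mol too high.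

What becomes of the same saddle point in other kinds of energy? With vibrations in their ground state there is a barrier in electronic energy with zero-point energy above the separated molecules at ωB97M-V/def2-TZVP//B3LYP-D3(BJ)/def2-SVP in the gas phase that comes to 24.2 kcal/mol. The next kind yields a barrier in enthalpy above the separated molecules at ωB97M-V/def2-TZVP//B3LYP-D3(BJ)/def2-SVP in the gas phase that comes to 23.3 kcal/mol. Then comes a barrier in free energy (harmonic, 1 atm) above the separated molecules at ωB97M-V/def2-TZVP//B3LYP-D3(BJ)/def2-SVP in the gas phase that comes to 36.7 kcal/mol. Treating the soft vibrations differently leaves a barrier in free energy (low modes after Grimme, 1 atm) above the separated molecules at ωB97M-V/def2-TZVP//B3LYP-D3(BJ)/def2-SVP in the gas phase that comes to 36.8 kcal/mol.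

The standard state of a free energy is the reference concentration or pressure assigned to every species, and for dissolved species it is one mole per litre. On that reference the computed value is a barrier in free energy (low modes after Grimme, 1 M) above the separated molecules at ωB97M-V/def2-TZVP//B3LYP-D3(BJ)/def2-SVP in the gas phase that comes to 34.9 kcal/mol.

From where else can the count start? The two partners form a complex, and from it the optimised structures give a barrier in electronic energy above the complex of the two partners at ωB97M-V/def2-TZVP//B3LYP-D3(BJ)/def2-SVP in the gas phase that comes to 27.0 kcal/mol.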